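In `C1CC([CH:4]=[CH2:5])C1` a cyclobutane ring stands directly on C4, and C4 carries one hydrogen and a double bond to C5, a terminal methylene. In `[CH:9]#[N+:1][CH2-:2]` the methylene carbon C2 bears the formal negative charge and is bonded to N1, which bears the formal positive charge; N1 also has a triple bond to C9, a carbon with one hydrogen. So the cyclobutane ring stands next to one of the two alkene carbons, and both ends of the three-atom chain carry hydrogen alone.

Which bonds have to change? The step as drawn is `[CH:9]#[N+:1][CH2-:2].C1CC([CH:4]=[CH2:5])C1>>C1CC([C@H:4]2[CH2:2][N:1]=[CH:9][CH2:5]2)C1`.

The step drawn here, read from left to right, is a 1,3-dipolar cycloaddition of a nitrile ylide to an alkene.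

Two bonds form, C9-C5 and C2-C4, while C5-C4 drops to a single bond and C9-N1 drops from a triple to a double bond. The product `[CH:9]1=[N:1][CH2:2][C@H:4](C2CCC2)[CH2:5]1` holds a five-membered ring of C2, C4, C5, C9 and N1, and the cyclobutane ring stays whole on C4.

At which level was this step located? The saddle point and the minima on both sides were optimised at B3LYP-D3(BJ)/def2-SVP in the gas phase, and each further level named here is a single point on those geometries.

How high is the barrier at the geometry's own level? What follows is electronic energy at B3LYP-D3(BJ)/def2-SVP in the gas phase, with each barrier counted from the separated molecules, wherever nothing else is named. The calculation finds a barrier that comes to 5.0 kcal/mol in electronic energy above the separated molecules at B3LYP-D3(BJ)/def2-SVP in the gas phase.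

And what lies between the two sides of the drawing? This step has a reaction energy that comes to -70.7 kcal/mol in electronic energy between the separate, relaxed molecules of the two sides at B3LYP-D3(BJ)/def2-SVP in the gas phase.

What does B3LYP/def2-SVP give on those geometries, with the basis set unchanged? The saddle point now stands at a barrier that comes to 11.3 kcal/mol in electronic energy above the separated molecules at B3LYP/def2-SVP//B3LYP-D3(BJ)/def2-SVP in the gas phase. The two sides are separated by a reaction energy that comes to -64.5 kcal/mol in electronic energy between the separate, relaxed molecules of the two sides at B3LYP/def2-SVP//B3LYP-D3(BJ)/def2-SVP in the gas phase. With B3LYP-D3(BJ)/def2-SVP as the reference, B3LYP/def2-SVP//B3LYP-D3(BJ)/def2-SVP gives a barrier, counted from the separated molecules, that is 6.3 kcal/mol higher, in electronic energy in the gas phase.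

How far do the numbers differ with the other basis set, at B3LYP-D3(BJ)/def2-TZVP? The single points yield a barrier that comes to 6.7 kcal/mol in electronic energy above the separated molecules at B3LYP-D3(BJ)/def2-TZVP//B3LYP-D3(BJ)/def2-SVP in the gas phase. For the two sides they yield a reaction energy that comes to -66.0 kcal/mol in electronic energy between the separate, relaxed molecules of the two sides at B3LYP-D3(BJ)/def2-TZVP//B3LYP-D3(BJ)/def2-SVP in the gas phase. With B3LYP-D3(BJ)/def2-SVP as the reference, B3LYP-D3(BJ)/def2-TZVP//B3LYP-D3(BJ)/def2-SVP gives a barrier, counted from the separated molecules, that is 1.7 kcal/mol higher, in electronic energy in the gas phase.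

What remains is PBE0-D3(BJ)/def2-TZVP, a second functional on that basis set: what does it give for this saddle point? Its single points carry a barrier that comes to 5.1 kcal/mol in electronic energy above the separated molecules at PBE0-D3(BJ)/def2-TZVP//B3LYP-D3(BJ)/def2-SVP in the gas phase. Between the two sides they carry a reaction energy that comes to -77.9 kcal/mol in electronic energy between the separate, relaxed molecules of the two sides at PBE0-D3(BJ)/def2-TZVP//B3LYP-D3(BJ)/def2-SVP in the gas phase. With B3LYP-D3(BJ)/def2-SVP as the reference, PBE0-D3(BJ)/def2-TZVP//B3LYP-D3(BJ)/def2-SVP moves the barrier, counted from the separated molecules, by no more than 0.1 kcal/mol, in electronic energy in the gas phase: the two values count as about the same.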